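Before any number, look at what stands around the reacting atoms. The step as drawn is `C[C:3](=[O:7])[N:1](C)[SiH2:4]C(F)F>>C/[C:3]([O:7][SiH2:4]C(F)F)=[N:1]\C`. On the left, C3 carries a methyl group and a double bond to O7, and it is joined to N1. N1 carries a methyl group of its own and the silicon, Si4. Si4 holds two hydrogens and a difluoromethyl group. On the right, the silicon is bonded to O7, and N1 still has its methyl group. Reading across the arrow, Si4-O7 forms and Si4-N1 breaks, while N1-C3 rises to a double bond and C3-O7 drops to a single bond. The step drawn here, read from left to right, is a 1,3-shift of a silyl group from nitrogen to oxygen.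

The saddle point and the minima on both sides were optimised at B3LYP-D3(BJ)/def2-SVP in gas phase, and every other level here is a single point on those structures. When I read a barrier in a paper, I want to know which level stands behind it. How high is this barrier at the geometry's own level? How far does the number differ at the other levels? To fix the terms, energies are given in electronic energy at B3LYP-D3(BJ)/def2-SVP in the gas phase, unless something else is named, and a barrier is counted from the reactant at its lowest located minimum.

Take the shifts one level at a time, each counted from the geometry's own level. Start with a level on another basis set: set against B3LYP-D3(BJ)/def2-SVP, B3LYP/6-31G(d)//B3LYP-D3(BJ)/def2-SVP lowers the barrier, counted from the reactant at its lowest located minimum, by 1.4 kcal/mol, both in electronic energy in the gas phase (this shift includes the effect of dropping the dispersion correction). The second level keeps the basis set of the geometry: set against B3LYP-D3(BJ)/def2-SVP, B3LYP/def2-SVP//B3LYP-D3(BJ)/def2-SVP moves the barrier, counted from the reactant at its lowest located minimum, by 0.6 kcal/mol, which counts as about the same, both in electronic energy in the gas phase. The third changes the basis set alone: set against B3LYP-D3(BJ)/def2-SVP, B3LYP-D3(BJ)/def2-TZVP//B3LYP-D3(BJ)/def2-SVP moves the barrier, counted from the reactant at its lowest located minimum, by 0.5 kcal/mol, which counts as about the same, both in electronic energy in the gas phase. A different functional comes in next: set against B3LYP-D3(BJ)/def2-SVP, PBE0-D3(BJ)/def2-TZVP//B3LYP-D3(BJ)/def2-SVP lowers the barrier, counted from the reactant at its lowest located minimum, by 2.6 kcal/mol, both in electronic energy in the gas phase. One more functional closes the round: set against B3LYP-D3(BJ)/def2-SVP, ωB97M-V/def2-TZVP//B3LYP-D3(BJ)/def2-SVP lowers the barrier, counted from the reactant at its lowest located minimum, by 2.1 kcal/mol, both in electronic energy in the gas phase.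

How high, then, is the saddle point itself at each of these levels? Keeping the structures of the saddle point and of the minima on both sides as B3LYP-D3(BJ)/def2-SVP gave them, the barrier in electronic energy above the reactant at its lowest located minimum in the gas phase is 13.3 kcal/mol at B3LYP-D3(BJ)/def2-SVP, 11.9 kcal/mol at B3LYP/6-31G(d), 12.7 kcal/mol at B3LYP/def2-SVP, 12.8 kcal/mol at B3LYP-D3(BJ)/def2-TZVP, 10.7 kcal/mol at PBE0-D3(BJ)/def2-TZVP and 11.2 kcal/mol at ωB97M-V/def2-TZVP.

Now the two sides of the arrow, `CC(=O)N(C)[SiH2]C(F)F` and `C/N=C(\C)O[SiH2]C(F)F`, each taken as a separate molecule. What energy lies between them at each level? The geometry's own level puts a reaction energy of 6.7 kcal/mol in electronic energy between the separate, relaxed molecules of the two sides at B3LYP-D3(BJ)/def2-SVP in the gas phase on the step. In the same order as the barriers, the next entry is a reaction energy of 4.5 kcal/mol in electronic energy between the separate, relaxed molecules of the two sides at B3LYP/6-31G(d)//B3LYP-D3(BJ)/def2-SVP in the gas phase. Then comes a reaction energy of 5.7 kcal/mol in electronic energy between the separate, relaxed molecules of the two sides at B3LYP/def2-SVP//B3LYP-D3(BJ)/def2-SVP in the gas phase. The third single point brings a reaction energy of 4.9 kcal/mol in electronic energy between the separate, relaxed molecules of the two sides at B3LYP-D3(BJ)/def2-TZVP//B3LYP-D3(BJ)/def2-SVP in the gas phase. With the next functional the step carries a reaction energy of 5.7 kcal/mol in electronic energy between the separate, relaxed molecules of the two sides at PBE0-D3(BJ)/def2-TZVP//B3LYP-D3(BJ)/def2-SVP in the gas phase. The round ends with a reaction energy of 4.6 kcal/mol in electronic energy between the separate, relaxed molecules of the two sides at ωB97M-V/def2-TZVP//B3LYP-D3(BJ)/def2-SVP in the gas phase.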